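`CC(=O)c1ccc([C:3]([O:7][CH2:2][CH:5]=[CH2:4])=[NH:9])cc1`

Notes to self on this step, structures first. C3 carries the aromatic ring, with an acetyl group para to it on that ring. C3 also bears O7 and is double-bonded to N9, which carries one hydrogen. O7 holds the allyl chain: C2 is the methylene on oxygen, C5 the middle carbon, and C4 the terminal methylene, double-bonded to C5.

The reaction as drawn: `CC(=O)c1ccc([C:3]([O:7][CH2:2][CH:5]=[CH2:4])=[NH:9])cc1>>CC(=O)c1ccc([C:3](=[O:7])[NH:9][CH2:4][CH:5]=[CH2:2])cc1`

So N9-C4 forms and O7-C2 breaks. C3-O7 rises to a double bond and N9-C3 drops to a single bond. In the chain, C2-C5 rises to a double bond and C5-C4 drops to a single bond.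

The step drawn here, read from left to right, is a [3,3]-sigmatropic rearrangement of an allylic imidate to an amide (the Overman type).

At the saddle point the reacting atoms form a ring of six atoms, in a chair.

How high should the barrier be from the structures alone? The forecaster reasoned that the imidate carbon-nitrogen double bond would be a poor acceptor for the incoming allyl end. It thought that the nitrogen lone pair would give little help. The forecaster argued that the para-acetyl aryl group should withdraw electron density and lower the barrier slightly. It reasoned that conjugation of the ring with the imidate should also stabilize the reactant.

For the reaction energy, the forecaster reasoned that trading a carbon-nitrogen double bond and a carbon-oxygen single bond for a carbon-oxygen double bond and a carbon-nitrogen single bond should be strongly favourable. It thought that the allyl unit would add little.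

For the rest of these notes, energies are given in electronic energy at ωB97M-V/def2-TZVP//B3LYP-D3(BJ)/def2-SVP in the gas phase and a barrier is counted from the reactant at its lowest located minimum, unless something else is named.

The calculation gives a barrier of 40.2 kcal/mol in electronic energy above the reactant at its lowest located minimum at ωB97M-V/def2-TZVP//B3LYP-D3(BJ)/def2-SVP in the gas phase.

The blind forecast of 28.0 kcal/mol for the barrier in electronic energy above the reactant at its lowest located minimum at ωB97M-V/def2-TZVP//B3LYP-D3(BJ)/def2-SVP in the gas phase turned out 12.2 kcal/mol too low.

Now the kinds of energy, one at a time. Zero-point energy is the vibrational energy that a molecule keeps even in its lowest vibrational state. With that term included, the step has a barrier of 39.2 kcal/mol in electronic energy with zero-point energy above the reactant at its lowest located minimum at ωB97M-V/def2-TZVP//B3LYP-D3(BJ)/def2-SVP in the gas phase.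

Enthalpy comes next, with a barrier of 38.7 kcal/mol in enthalpy above the reactant at its lowest located minimum at ωB97M-V/def2-TZVP//B3LYP-D3(BJ)/def2-SVP in the gas phase.

At B3LYP-D3(BJ)/def2-SVP in the gas phase, enthalpy in place of electronic energy lowers the barrier, counted from the reactant at its lowest located minimum, by 1.5 kcal/mol.

Free energy brings a barrier of 40.1 kcal/mol in free energy (harmonic, 1 atm) above the reactant at its lowest located minimum at ωB97M-V/def2-TZVP//B3LYP-D3(BJ)/def2-SVP in the gas phase.

At B3LYP-D3(BJ)/def2-SVP in the gas phase, free energy (harmonic, 1 atm) in place of electronic energy moves the barrier, counted from the reactant at its lowest located minimum, by 0.1 kcal/mol: the two values count as about the same.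

The treatment of low modes gives a barrier of 39.9 kcal/mol in free energy (low modes after Grimme, 1 atm) above the reactant at its lowest located minimum at ωB97M-V/def2-TZVP//B3LYP-D3(BJ)/def2-SVP in the gas phase.

The standard state comes at the end of this list, with a barrier of 40.1 kcal/mol in free energy (harmonic, 1 M) above the reactant at its lowest located minimum at ωB97M-V/def2-TZVP//B3LYP-D3(BJ)/def2-SVP in the gas phase and a barrier of 39.9 kcal/mol in free energy (low modes after Grimme, 1 M) above the reactant at its lowest located minimum at ωB97M-V/def2-TZVP//B3LYP-D3(BJ)/def2-SVP in the gas phase.

Where does the count start? So far the zero has been the one named above. The minimum at the reactant end of the path is a starting point of its own. From that minimum the calculation has a barrier of 33.0 kcal/mol in electronic energy above the minimum at the reactant end of the path at ωB97M-V/def2-TZVP//B3LYP-D3(BJ)/def2-SVP in the gas phase.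

Finally, where the step leads. The step shows a reaction energy of -17.1 kcal/mol in electronic energy between the reactant and the product, each at its lowest located minimum at ωB97M-V/def2-TZVP//B3LYP-D3(BJ)/def2-SVP in the gas phase.

On the energy of the whole step, the blind forecast of -17.0 kcal/mol for the reaction energy in electronic energy between the reactant and the product, each at its lowest located minimum at ωB97M-V/def2-TZVP//B3LYP-D3(BJ)/def2-SVP in the gas phase turned out 0.1 kcal/mol too high, which counts as a hit.

The path has a reaction energy of -24.3 kcal/mol in electronic energy between the minima at the two ends of the path at ωB97M-V/def2-TZVP//B3LYP-D3(BJ)/def2-SVP in the gas phase.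

The path also has a reaction energy of -27.5 kcal/mol in electronic energy between the minima at the two ends of the path at B3LYP-D3(BJ)/def2-SVP in the gas phase.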